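`[RhH2+:3]<-1<-2(<-[CH:4](=[CH2:1]1)CO/N=C/[C@@H]1[C@H]3CCN(C1)C3)(<-[P:2](c1c(cccc1)[P:6]2(C)C)(C)C)<-[OH]C`

The organic partner is an alkene held side-on at Rh3 through its terminal carbon C1 and its substituted carbon C4, and C4 carries a methylene that leads through oxygen to an oxime and on to a bicyclic amine cage. `[RhH2+:3]<-1<-2(<-[CH:4](=[CH2:1]1)CO/N=C/[C@@H]1[C@H]3CCN(C1)C3)(<-[P:2](c1c(cccc1)[P:6]2(C)C)(C)C)<-[OH]C>>[RhH+:3]<-1([C@H:4]([CH3:1])CO/N=C/[C@H]2CN3C[C@@H]2CC3)(<-[OH]C)<-[P:6](C)(C)c2ccccc2[P:2]1(C)C` Arrows in the drawing mark ligand atoms that lend electrons to the metal, and arrows from neighbouring carbons stand together for one side-on hold. The drawing shows an insertion of an alkene into one rhodium-hydrogen bond of a cationic dihydride. In the starting complex Rh3 holds bis(dimethylphosphino)benzene and methanol, the chelate reaching the metal through P2 and P6, and H3 and a second hydrogen also sit on the metal. Energies and coordinates come from OrbMol v2 (a neural network potential). The system is a cation with one charge, computed without a counterion. The alkene starts lined up with the bond from Rh3 to H3, so no turn is in the barrier.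

A blind forecast worked from the kind of step, the drawing and a short note on the start, with no number in view. The forecaster took the metal for a cationic rhodium, held by a rigid, strongly donating chelate whose methyl groups left little crowding, and the note on the starting form spared any cost of turning first. H3 was read as a hydride, made more reactive if it sat opposite a phosphorus, and the positive charge was taken to make the bound alkene electrophilic, so transfer to C1 looked easy. Leaving the metal on the more hindered C4, beside the oxygen-bearing methylene, was thought to cost a little, though neither that secondary alkyl nor the nearby oxygen seemed likely to raise the barrier much. Methanol was judged a weak donor that stayed bound, the site opened by insertion was thought likely to gain a contact from the new methyl group, and the remote oxime and cage amine were taken for spectators, apart from possible electrostatic contact with the cation. The forecaster therefore settled on a small barrier and an early-to-middle saddle point, with the metal-hydrogen bond stretching only modestly, as the hydrogen moved while still strongly held by rhodium.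

OrbMol v2 was fitted to ωB97M-V/def2-TZVPD, and a small network trained at this level on like steps corrected the electronic energies. One arrangement of the ligands was computed. Numbers mean gas-phase electronic energy, counted from the first minimum. This step has a barrier of 5.1 kcal/mol. The path was followed from a single initial conformer. The forecast of 5.0 kcal/mol for the barrier was 0.1 kcal/mol too low. The end lies at 0.0 kcal/mol against the start, which counts as level. Zero-point energy is not part of the electronic energies, and a hydrogen moves in this step. The remaining steps of the cycle were left out.

In the final structure, Rh3 keeps its second hydrogen, the chelate and methanol, while C4 is bonded to the metal and carries C1 as a methyl group beside the methylene that leads to the oxime. C1-H3 forms while Rh3-H3 and Rh3-C1 turn into an agostic contact. At the outset Rh3-H3 is 1.58 Å, at the top 1.63 Å, at the finish 1.86 Å. The guess for Rh3-H3 at the transition state, 1.67 Å, turned out 0.04 Å too long. At the outset Rh3-C1 is 2.26 Å, at the top 2.24 Å, at the finish 2.33 Å. At the finish C1-H3 is 1.19 Å, and the saddle-point length of C1-H3 is left out, as the method fixes it less well. Though it is not drawn, at the end H3 and C1 are still held by Rh3, an agostic contact. At the top Rh3-C4 is 2.16 Å, at the finish 2.07 Å, and C4-C1 moves from 1.38 Å through 1.42 Å at the top to 1.49 Å. Rh3-P6 runs from 2.37 Å through 2.33 Å at the top to 2.23 Å, and at the outset Rh3-P2 is 2.25 Å, at the top 2.29 Å, at the finish 2.34 Å.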